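Student: How high is the barrier when these two molecules close to a ring, and what does the transition state look like?

Let us begin with what a forecaster had in hand. It saw the drawn structures, the list of bonds that change, the method and the medium, and the questions; it saw no number from the calculation. The reaction is `C[C:7]#[N+:4][O-:5].O=[N+]([O-])/[CH:8]=[CH:2]/C(F)(F)F>>C[C:7]1=[N:4][O:5][C@H:2](C(F)(F)F)[C@H:8]1[N+](=O)[O-]`. To name the two molecules, partner A is `C[C:7]#[N+:4][O-:5]`, which bears N4, O5 and C7, and partner B is `O=[N+]([O-])/[CH:8]=[CH:2]/C(F)(F)F`, which bears C2 and C8. Two new bonds are drawn in the product: C7-C8 forms, and O5-C2 forms. C8 carries the nitro group and C2 carries the trifluoromethyl group. The ring of the drawn product has five members and holds both new bonds.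

From these structures the forecaster reasoned toward four answers. It expected the carbon-carbon contact to be the tighter of the two at the saddle point. The forecaster argued that the carbon end of partner A would be its soft terminus, and mistook it for the nucleophilic end, which in a nitrile oxide is the oxygen. The forecaster thought that the oxygen end would be the harder and, by the same mistake, the less nucleophilic one, and that the trifluoromethyl group next to C2 would keep the oxygen at a greater distance. For the barrier, the forecaster reasoned that the enthalpic part should be moderate, while bringing two separate molecules into one would add an entropic cost in free energy. It expected the nitro-bearing alkene to reduce the electronic part of that barrier. With both new bonds pictured as still long and the ring as still open, the forecaster concluded that the saddle point would lie early on the path.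

Now to the calculation, starting with geometry. At the saddle point the reacting atoms form a ring of five atoms. The optimised structure has C7-C8 at 2.23 Å at the transition state. The forecast of 2.20 Å for C7-C8 was 0.03 Å too short, which counts as a hit. The other new contact appears with O5-C2 at 2.13 Å. On this oxygen-carbon distance, the forecast of 2.40 Å for O5-C2 was 0.27 Å too long. The guess that the carbon-carbon contact would be the tighter one did not hold: O5-C2 is the shorter.

Next comes the question of how much bonding these distances carry. A word on the measures used: the bond orders are of Wiberg's kind, in the IAO basis and the charges are IAO charges, at B3LYP-D3(BJ)/def2-SVP. In these terms, C7-C8 has covered 29% of the way to its product bond order at the transition state, and O5-C2 has covered 30% of the way to its product bond order. The motion across the saddle point is described by a single imaginary frequency of 417i cm-1. As for where the saddle point lies on the path, the blind forecast that the transition state would be early holds: the saddle point is early.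

The energy remains. One convention applies throughout: unless something else is named, an energy here is a free energy (low modes after Grimme, 1 atm) at ωB97M-V/def2-TZVP on geometries from B3LYP-D3(BJ)/def2-SVP in the gas phase, and a barrier is counted from the separated molecules. The product side is reached with a -32.9 kcal/mol reaction energy in free energy (low modes after Grimme, 1 atm) between the separate, relaxed molecules of the two sides at ωB97M-V/def2-TZVP//B3LYP-D3(BJ)/def2-SVP in the gas phase. For the climb to the saddle point the calculation finds a barrier in free energy (low modes after Grimme, 1 atm) above the separated molecules at ωB97M-V/def2-TZVP//B3LYP-D3(BJ)/def2-SVP in the gas phase that comes to 20.9 kcal/mol. The blind forecast of 22.0 kcal/mol for the barrier in free energy (low modes after Grimme, 1 atm) above the separated molecules at ωB97M-V/def2-TZVP//B3LYP-D3(BJ)/def2-SVP in the gas phase was 1.1 kcal/mol too high, which counts as a hit.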